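`C[C:7](=[O:8])[O:1][C@H:5](c1ccccc1F)[CH3:3]`

The ring of six atoms in which the bonds change runs through H3, C3, C5, O1, C7 and O8 and closes back on H3, in this step: `C[C:7](=[O:8])[O:1][C@H:5](c1ccccc1F)[CH3:3]>>C[C:7]([OH:8])=[O:1].Fc1ccccc1[CH:5]=[CH2:3]`. As drawn, from left to right, this step is an ester pyrolysis (syn elimination of an acid from a carboxylic or carbonic ester). The left side is one molecule, `C[C:7](=[O:8])[O:1][C@@H:5]([CH3:3])c1ccccc1F`, the acetate ester of a secondary benzylic alcohol. In it, C7 is the carbonyl carbon of the acetyl group, O8 is its doubly bound oxygen, and O1 is the ester oxygen that links C7 to C5. C5 is a stereocentre and carries the aromatic ring, whose fluorine stands ortho to C5. C3 is a methyl carbon on C5, and H3 is one of its three hydrogens. The right side is two molecules: acetic acid, `C[C:7](=[O:1])[OH:8]`, and ortho-fluorostyrene, `[CH2:3]=[CH:5]c1ccccc1F`. On the product side H3-O8 is a new bond, and O8 is the hydroxyl oxygen of the acid. H3-C3 is gone. C5-O1 is gone too, and this bond was the link between the two product molecules. C3-C5 rises to a double bond, the vinyl group of the styrene, and C5 is a stereocentre no longer. O1-C7 rises to a double bond and C7-O8 drops to a single bond, and O1 is now the carbonyl oxygen of the acid. The two reaction energies told here are taken between the separate, relaxed molecules of the two sides, as the product side's energy less the reactant side's; in this class one molecule becomes two; a single level serves throughout, B3LYP-D3(BJ)/def2-SVP in the gas phase, for geometries and harmonic frequencies too. A correction of -2.3 kcal/mol leads from this step's reaction energy of 19.5 kcal/mol in electronic energy to 17.2 kcal/mol with zero-point energy. Splitting one molecule into two turns some vibrations into free motion; each vibration holds zero-point energy even at absolute zero, and the product side carries less of that energy. Over all 8,144 computed steps in which one molecule becomes two, whatever their class, none larger than 24 non-hydrogen atoms, the middle one of the corrections is -3.8 kcal/mol; four in five stay between -5.0 kcal/mol and -2.4 kcal/mol; where no class is known, take 3.8 kcal/mol off the electronic reaction energy and keep a margin of 1.4 kcal/mol. The 226 steps counted for this class have their median correction at -3.0 kcal/mol, and four in five of the corrections lie between -3.5 kcal/mol and -2.4 kcal/mol; this step's own correction lies over that range. The finer rule puts the reaction energy with zero-point energy of a further step of the class at its electronic reaction energy less 3.0 kcal/mol, margin 0.6 kcal/mol (how far that range reaches from its median); it is the correction's spread that the margin measures: how accurate the reaction energy is at this level is another matter. This step by the coarser rule: 15.7 kcal/mol, against 17.2 kcal/mol from the calculation, a gap of 1.5 kcal/mol, outside that rule's margin of 1.4 kcal/mol. The class's rule yields 19.5 kcal/mol less 3.0 kcal/mol, that is 16.5 kcal/mol, and leaves 0.7 kcal/mol to the computed 17.2 kcal/mol: outside the class's margin of 0.6 kcal/mol; the nearer estimate is the class's.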